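`N/[C:8](O)=[C:4](\N)[CH:2]=[O:6]`

Both members are open chains in which the formyl oxygen O6 stands at one end and C8 at the other, joined through C2 and C4. The amino member starts from `N/[C:8](O)=[C:4](\N)[CH:2]=[O:6]`, the hydrogen member from `N/[C:8](O)=[CH:4]/[CH:2]=[O:6]`. In each, C8 bears an amino group and a hydroxyl group, and C2 bears one hydrogen. As drawn, C8-O6 forms and closes a ring of four atoms, C8-C4 drops to a single bond, C4-C2 rises to a double bond, and C2-O6 drops to a single bond. The one change sits on C4, which bears either a hydrogen or an amino group. C4 takes no part in the new bond; it is the direct neighbour of C8, which does.

From the structures alone, the forecaster reasoned that an amino group on C4 would place donating groups on both ends of the C8-C4 double bond. It reasoned that this would weaken the charge separation along the chain and would raise the starting point. The forecaster also thought that the flat open chain would be an uncomfortable place for the added group, and that the twist needed for closure would relieve this. The amino group was further expected to conjugate with the new C4-C2 double bond at the transition state. On balance the forecaster expected the amino member to have the lower barrier.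

For all energies that follow, the level is ωB97M-V/def2-TZVP//B3LYP-D3(BJ)/def2-SVP in the gas phase and the energies are given in electronic energy, unless something else is named; a barrier is counted from the minimum at the reactant end of the path. On the order of the two barriers, the blind forecast that the amino member would have the lower barrier does not hold: the barrier in electronic energy above the minimum at the reactant end of the path at ωB97M-V/def2-TZVP//B3LYP-D3(BJ)/def2-SVP in the gas phase for the hydrogen member, 43.6 kcal/mol, is lower than that for the amino member, 47.7 kcal/mol. In the calculation, the barrier in electronic energy above the minimum at the reactant end of the path at ωB97M-V/def2-TZVP//B3LYP-D3(BJ)/def2-SVP in the gas phase of the amino member lies 4.1 kcal/mol above that of the hydrogen member. The blind forecast of 3.0 kcal/mol for the gap by which the amino member would lie below the other, both barriers taken in electronic energy above the minimum at the reactant end of the path at ωB97M-V/def2-TZVP//B3LYP-D3(BJ)/def2-SVP in the gas phase, came out 7.1 kcal/mol too large.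

The next question is where along the path each saddle point lies. For the parent chain, the transition state of the hydrogen member is late. With the added group on C4, the transition state of the amino member is central. The two atoms that join come next, and for these charges are IAO charges and bond orders are Wiberg bond orders in the IAO basis, at B3LYP-D3(BJ)/def2-SVP. At the carbon end of the new bond, the charge on C8 at the transition state of the hydrogen member, 0.48 e, and that at the transition state of the amino member, 0.46 e, are about the same. At the oxygen end, the charge on O6 at the transition state of the hydrogen member, -0.50 e, is more positive than that at the transition state of the amino member, -0.53 e. What remains is where the step ends: the reaction energy in electronic energy between the minima at the two ends of the path at ωB97M-V/def2-TZVP//B3LYP-D3(BJ)/def2-SVP in the gas phase for the hydrogen member, 41.7 kcal/mol, and that for the amino member, 41.4 kcal/mol, are about the same.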